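What exactly is the barrier of this step, `C/[CH:9]=[CH:4]/[CH:2]=[CH2:5].FC(F)C[CH:6]=[O:8]>>C[C@H:9]1[CH:4]=[CH:2][CH2:5][O:8][C@@H:6]1CC(F)F`?

Good question, and we start with the bonds. C9-C6 and C5-O8 form, closing the ring that runs through C9, C4, C2, C5, O8 and C6. C6-O8 drops to a single bond. C4-C2 rises to a double bond, while C9-C4 and C2-C5 each drop to a single bond. As drawn, from left to right, this step is a hetero-Diels-Alder reaction of a diene with a heterodienophile. The transition state on this path is exo, with its reacting atoms in a ring of six atoms.

That saddle point is one structure, yet its height can be quoted as several numbers, all of them correct. Which kind of energy is meant? Counted from where? How far apart do the numbers lie?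

Begin with the bare electronic energy. Unless something else is named, an energy here is an electronic energy at ωB97M-V/def2-TZVP on geometries from B3LYP-D3(BJ)/def2-SVP in the gas phase and a barrier is counted from the separated molecules. On that footing the step has a 26.0 kcal/mol barrier at ωB97M-V/def2-TZVP//B3LYP-D3(BJ)/def2-SVP in the gas phase, in electronic energy, above the separated molecules.

Now take the kinds of energy one at a time, always for the same saddle point. With zero-point energy included, the step has a 28.7 kcal/mol barrier at ωB97M-V/def2-TZVP//B3LYP-D3(BJ)/def2-SVP in the gas phase, in electronic energy with zero-point energy, above the separated molecules. Passing on to enthalpy, the calculation reports a 27.4 kcal/mol barrier at ωB97M-V/def2-TZVP//B3LYP-D3(BJ)/def2-SVP in the gas phase, in enthalpy, above the separated molecules. Free energy comes next, and here the step has a 42.8 kcal/mol barrier at ωB97M-V/def2-TZVP//B3LYP-D3(BJ)/def2-SVP in the gas phase, in free energy (harmonic, 1 atm), above the separated molecules. The barrier, counted from the separated molecules, rises by 16.8 kcal/mol when free energy (harmonic, 1 atm) takes the place of electronic energy at B3LYP-D3(BJ)/def2-SVP in the gas phase.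

The soft vibrations can be treated in another way. The treatment of low modes after Grimme gives each vibration an entropy between that of a harmonic oscillator and that of a free rotor, the softer the vibration, the closer to the rotor, while zero-point energy and enthalpy stay harmonic. With that treatment the step has a 43.0 kcal/mol barrier at ωB97M-V/def2-TZVP//B3LYP-D3(BJ)/def2-SVP in the gas phase, in free energy (low modes after Grimme, 1 atm), above the separated molecules.

The standard state is the remaining item on our way. In the harmonic treatment the step has a 40.9 kcal/mol barrier at ωB97M-V/def2-TZVP//B3LYP-D3(BJ)/def2-SVP in the gas phase, in free energy (harmonic, 1 M), above the separated molecules. With low modes after Grimme it has a 41.1 kcal/mol barrier at ωB97M-V/def2-TZVP//B3LYP-D3(BJ)/def2-SVP in the gas phase, in free energy (low modes after Grimme, 1 M), above the separated molecules.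

Where does the step lead? It ends in the ring of `C[C@H]1C=CCO[C@@H]1CC(F)F`. The step has a reaction energy of -27.1 kcal/mol at ωB97M-V/def2-TZVP//B3LYP-D3(BJ)/def2-SVP in the gas phase, in electronic energy, between the minima at the two ends of the path. It also has a reaction energy of -23.6 kcal/mol at B3LYP-D3(BJ)/def2-SVP in the gas phase, in electronic energy, between the minima at the two ends of the path.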